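Notes to self on the formyl shift in `[CH2:1]=[C:7]([CH:5]=O)/[C:9](O)=[C:3](\N)O` going to `C=C=C(O)[C@](N)(O)C=O`.

The forecaster pictured the step at once as a migration of the formyl carbon along the backbone. Reading it off the labelled structures: C5 is the aldehyde carbon and sits on C7 in the reactant. C7 is joined to C9, and C9 is joined to C3, the carbon that bears the amino group and a hydroxyl group. In the product C5 is bonded to C3. So the C3-C5 bond forms and the C7-C5 bond breaks. As drawn, C9-C3 drops to a single bond and C9-C7 rises to a double bond. C7 keeps its methylene end C1, so the product has two cumulated double bonds meeting at C7.

Now the forecast itself. The forecaster reasoned that the reactant gives up its extended conjugation for an allene and a saturated carbon at C3. It reasoned that such a trade is costly, so the step should cost energy overall. From that it expected a late transition state, one looking like the product. The forecaster argued that a migrating carbon bridging both ends of a three-carbon unit has no comfortable orbital pathway. It thought that the amino and hydroxyl groups could steady a partly cationic formyl carbon, and that this should take something off the barrier. The forecaster judged that the awkward bridged arrangement and the lost conjugation would still outweigh that help, so the barrier was expected to be high. For the geometry, the forecaster pictured both partial bonds as long and weak. It expected the new bond to C3 to be the better developed one, and the breaking bond to C7 was guessed to be somewhat longer.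

On to the calculation, geometry to start with. The saddle point was located with a single imaginary frequency of 616i cm-1, and the path runs in one stage. Four of the five labelled atoms form a ring there, namely C3, C9, C7 and C5, with C1 outside it. The optimised structure has C3-C5 measuring 1.70 Å at the transition state; the forecast of 2.05 Å for C3-C5 was 0.35 Å too long. For reference, the finished bond is C3-C5 measuring 1.54 Å at the product end of the path. The other contact of the formyl carbon is C7-C5 measuring 1.74 Å at the transition state, starting from C7-C5 measuring 1.48 Å at the reactant end of the path. For that distance, the blind forecast of 2.20 Å for C7-C5 at the transition state was 0.46 Å too long.

Next question: how much of each bond is there at the saddle point? A convention is needed here: bond orders are Wiberg bond orders in the IAO basis and charges are IAO charges. The analysis shows C3-C5 with a bond order of 0.67 at the transition state and C7-C5 with a bond order of 0.64. Along the backbone I note C9-C3 with a bond order of 1.00 and C9-C7 with a bond order of 1.17. In terms of progress, C3-C5 has covered 73% of the way to its product bond order, while C7-C5 has covered 41% of the way to its product bond order. Averaged over both, the two forming and breaking bonds have made 57% of their change in bond order on average. Where that puts the saddle point on the path: the blind forecast that the transition state would be late does not hold: the saddle point is central.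

Finally the energies. Convention for these: the level is B3LYP-D3(BJ)/def2-SVP in the gas phase and the energies are given in electronic energy, unless something else is named; a barrier is counted from the minimum at the reactant end of the path. The two ends of the path are separated by a reaction energy of 30.0 kcal/mol in electronic energy between the minima at the two ends of the path at B3LYP-D3(BJ)/def2-SVP in the gas phase. The climb to the saddle point comes out as a 70.9 kcal/mol barrier in electronic energy above the minimum at the reactant end of the path at B3LYP-D3(BJ)/def2-SVP in the gas phase. The blind forecast of 42.0 kcal/mol for the barrier in electronic energy above the minimum at the reactant end of the path at B3LYP-D3(BJ)/def2-SVP in the gas phase was 28.9 kcal/mol too low.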